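`Fc1cc(F)cc([CH2:3][OH:5])c1.COC[N:4]=[CH2:2]`

I start with the drawing. C3 carries the ring with its two fluorines, the oxygen O5 and the hydrogen H3. O5 carries H5. On the other molecule, N4 is double-bonded to C2, a methylene end, and N4 also bears the methoxymethyl group. The reaction as drawn is `Fc1cc(F)cc([CH2:3][OH:5])c1.COC[N:4]=[CH2:2]>>Fc1cc(F)cc([CH:3]=[O:5])c1.COC[NH:4][CH3:2]`. So H3 leaves C3 for C2, and H5 leaves O5 for N4. H3-C2 and H5-N4 form. H3-C3 and O5-H5 break. C3-O5 rises to a double bond, and C2-N4 drops to a single bond. I commit to that reading.

The step drawn here, read from left to right, is an uncatalysed transfer of two hydrogens from an alcohol to an imine.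

What would the structures lead one to expect? The forecaster reasoned that two strong bonds must stretch at once. It reasoned that H3 would cross between two carbons with no metal or strong acid to polarise C2. The forecaster expected the aryl ring to help a little at C3, and it expected the two fluorines to take some of that help back. It thought N4 would take up the proton readily, and it thought the small carbon C2 would keep the climb from being worse.

And the overall energy? The forecaster reasoned that saturating the imine would be strongly downhill. It expected oxidising the alcohol to cost a smaller amount. It thought the fluorines would eat a little into the net gain. It concluded that the step would release energy.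

Now I need an energy. The setting, unless another is named: electronic energy, ωB97M-V/def2-TZVP//B3LYP-D3(BJ)/def2-SVP, the gas phase, with a barrier measured from the separated molecules. For the climb to the saddle point, the calculation gives a barrier that comes to 25.4 kcal/mol above the separated molecules, in electronic energy at ωB97M-V/def2-TZVP//B3LYP-D3(BJ)/def2-SVP in the gas phase. The blind forecast of 33.0 kcal/mol for the barrier in electronic energy above the separated molecules at ωB97M-V/def2-TZVP//B3LYP-D3(BJ)/def2-SVP in the gas phase came out 7.6 kcal/mol too high.

Next I leave the geometries alone and vary only the method. The barrier in electronic energy above the separated molecules in the gas phase, always with the saddle point and the minima on both sides as optimised at B3LYP-D3(BJ)/def2-SVP, comes to 13.6 kcal/mol at B3LYP-D3(BJ)/def2-SVP, 20.0 kcal/mol at B3LYP-D3(BJ)/def2-TZVP, 22.3 kcal/mol at M06-2X/6-31G(d), 18.3 kcal/mol at ωB97X-D/def2-SVP and 25.4 kcal/mol at ωB97M-V/def2-TZVP.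

I take the shifts one at a time. With B3LYP-D3(BJ)/def2-SVP as the reference, B3LYP-D3(BJ)/def2-TZVP//B3LYP-D3(BJ)/def2-SVP gives a barrier, counted from the separated molecules, that is 6.4 kcal/mol higher, in electronic energy in the gas phase. The second one comes next: with B3LYP-D3(BJ)/def2-SVP as the reference, ωB97X-D/def2-SVP//B3LYP-D3(BJ)/def2-SVP gives a barrier, counted from the separated molecules, that is 4.7 kcal/mol higher, in electronic energy in the gas phase. The third one closes the set: with B3LYP-D3(BJ)/def2-SVP as the reference, M06-2X/6-31G(d)//B3LYP-D3(BJ)/def2-SVP gives a barrier, counted from the separated molecules, that is 8.7 kcal/mol higher, in electronic energy in the gas phase.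

Now I go to where the step leads. The path ends with a reaction energy that comes to -7.8 kcal/mol between the minima at the two ends of the path, in electronic energy at ωB97M-V/def2-TZVP//B3LYP-D3(BJ)/def2-SVP in the gas phase. Beside it stands a reaction energy that comes to -10.5 kcal/mol between the minima at the two ends of the path, in electronic energy at B3LYP-D3(BJ)/def2-SVP in the gas phase. I also note a reaction energy that comes to -11.7 kcal/mol between the separate, relaxed molecules of the two sides, in electronic energy at ωB97M-V/def2-TZVP//B3LYP-D3(BJ)/def2-SVP in the gas phase. As for the energy of the whole step, the blind forecast of -6.0 kcal/mol for the reaction energy in electronic energy between the separate, relaxed molecules of the two sides at ωB97M-V/def2-TZVP//B3LYP-D3(BJ)/def2-SVP in the gas phase came out 5.7 kcal/mol too high.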